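`C[Si](C)(C)[C:4](=[CH2:6])[CH2:5][O:1][C:8](C)=[S:3]`

Question: which bonds does the step below change, and what is its reaction energy? A trimethylsilyl group sits on C4, the middle carbon of the allyl unit C5, C4, C6; two hydrogens sit on each of C5 and C6, and a methyl group sits on C8, in the step `C[Si](C)(C)[C:4](=[CH2:6])[CH2:5][O:1][C:8](C)=[S:3]>>C[Si](C)(C)[C:4]([CH2:6][S:3][C:8](C)=[O:1])=[CH2:5]`. As drawn, from left to right, this step is a [3,3] rearrangement of an O-allylic thiono compound to the S-allylic thiolo compound, drawn as one step. The reactant is one neutral molecule. In it, C4 is double-bonded to the methylene end C6 and singly bonded to C5, and O1 links C5 to C8, which is the carbon of a thiocarbonyl group with S3. The product is also one neutral molecule, an isomer of the reactant. In it, S3 links C6 to C8, and C8 is the carbon of a carbonyl group with O1. On the product side S3-C6 is the new bond, and O1-C5 is gone. The allyl unit has exchanged its double bond: C5-C4 rises to a double bond and C4-C6 drops to a single bond. At C8, C8-O1 rises to a double bond and S3-C8 drops to a single bond. Both reaction energies are differences between the reactant and the product, each at its lowest located minimum, product side less reactant side; energies, geometries and harmonic frequencies alike come from B3LYP-D3(BJ)/def2-SVP, gas phase; in this class one molecule becomes another. In electronic energy the reaction energy is -12.2 kcal/mol, with zero-point energy -12.8 kcal/mol: this step's correction comes to -0.6 kcal/mol. Zero-point energy is what vibrations hold even at absolute zero; the number of molecules stays the same, so no free motion is traded for vibration: the correction comes from vibrations that have grown stiffer or softer. Over 14,077 computed steps of every class in which one molecule becomes another (up to 26 non-hydrogen atoms), the middle one of the corrections is 0.0 kcal/mol; four in five stay between -0.9 kcal/mol and +1.8 kcal/mol; for a step whose class is not counted, that gives: the electronic reaction energy as it stands, margin 1.8 kcal/mol. Within the class, over 344 counted steps, the correction has its median at -0.8 kcal/mol; -1.0 kcal/mol to -0.7 kcal/mol holds four of five; this step's own correction lies over that range. The reaction energy with zero-point energy of a further step of this class is estimated by its electronic reaction energy less 0.8 kcal/mol, the margin being 0.2 kcal/mol, that range's farthest reach from its median; the margins told here describe the correction's spread, not the reaction energy's accuracy. Worked on this step, the rule by the count of molecules keeps -12.2 kcal/mol; computed: -12.8 kcal/mol; 0.6 kcal/mol apart, inside the count's margin of 1.8 kcal/mol. The class's rule on this step: -12.2 kcal/mol less 0.8 kcal/mol gives -13.0 kcal/mol, 0.2 kcal/mol from the computed -12.8 kcal/mol, inside the class's margin of 0.2 kcal/mol; of the two the class's rule lands nearer; since the class's margin is the longer side of the class's range, a step beyond the end nearer the median can still lie inside that margin.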